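`[CH:2]#[N+:7][CH2-:6].FC(F)C[C:3]#[CH:5]`

Can you find the bonds to be made, C2-C3 and C6-C5, in `[CH:2]#[N+:7][CH2-:6].FC(F)C[C:3]#[CH:5]>>FC(F)C[C:3]1=[CH:5][CH2:6][N:7]=[CH:2]1`? The step drawn here, read from left to right, is a 1,3-dipolar cycloaddition of a nitrile ylide to an alkyne. What has to break? No bond breaks completely: C3-C5 drops from a triple to a double bond. Now look at the partners. The ylide `[CH:2]#[N+:7][CH2-:6]` is a chain of three atoms: C2 bears one hydrogen and is triply bonded to N7, which carries the positive charge, and C6 is a methylene end carrying the negative charge. The alkyne `[CH:5]#[C:3]CC(F)F` is terminal: C5 bears one hydrogen, and C3 bears a difluoroethyl group. What is new in `FC(F)C[C:3]1=[CH:5][CH2:6][N:7]=[CH:2]1`? A neutral five-membered ring of C2, C3, C5, C6 and N7, in which C2 bears its hydrogen and a double bond to N7, and C6 is a ring methylene. Barriers from the separated molecules, in electronic energy, in the gas phase, on geometries optimised at B3LYP-D3(BJ)/def2-SVP. The barrier of this step: 8.5 kcal/mol at M06-2X/def2-TZVP; 8.1 kcal/mol at ωB97M-V/def2-TZVP; the move, -0.4 kcal/mol. The 143 steps of its class computed alike show -0.4 kcal/mol in the median for that change, eight of ten between -0.7 kcal/mol and 0.0 kcal/mol: this step lies inside that span. A small median move, -0.4 kcal/mol: the allowance is what to mind; for a next step computed alike expect the barrier at ωB97M-V/def2-TZVP within 0.4 kcal/mol of its barrier at M06-2X/def2-TZVP plus the class's median: eight of ten or more of the counted steps lay inside. If nothing is added, this step's barrier at M06-2X/def2-TZVP is 0.4 kcal/mol off the one at ωB97M-V/def2-TZVP; once the median is added the distance is 0.0 kcal/mol (the sum: 8.1 kcal/mol): within the allowance. This step is one of the 143 steps counted.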